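What can be read off the drawn structures before any number is trusted? The diene `CC[C:1]([CH:8]=[CH2:5])=[CH2:7]` carries an ethyl group on C1, one of its two inner carbons; the other inner carbon is C8. C7 is the methylene end bonded to C1, and C5 is the methylene end bonded to C8. The aldehyde `FC(F)[CH:6]=[O:2]` carries a difluoromethyl group on C6, and C6 is doubly bonded to O2.

Which bonds must form? That hangs on which end meets which. One pairing is the meta one: `CC[C:1]([CH:8]=[CH2:5])=[CH2:7].FC(F)[CH:6]=[O:2]>>CC[C:1]1=[CH:8][CH2:5][O:2][C@H:6](C(F)F)[CH2:7]1`. There C7-C6 and C5-O2 form. The other is the para one: `CC[C:1]([CH:8]=[CH2:5])=[CH2:7].FC(F)[CH:6]=[O:2]>>CC[C:1]1=[CH:8][CH2:5][C@@H:6](C(F)F)[O:2][CH2:7]1`. There C5-C6 and C7-O2 form. On both, C6-O2, C1-C7 and C5-C8 drop to single bonds and C1-C8 rises to a double bond. Each pairing goes by two names, exo and endo. Four paths stand to be compared: exo meta, endo meta, exo para and endo para.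

What would one expect from the structures alone? The forecaster reasoned that the two fluorines would make C6 the hungry end of the aldehyde. It thought that the ethyl group on C1 would concentrate density on C7. The forecaster expected that C7 would reach for C6 on the meta paths, and that the para paths would force a mismatch of the best sites. The forecaster expected that both meta paths would have barriers below both para paths. It reasoned that the partially positive carbon of the difluoromethyl group could sit over the inner carbons of the diene in the endo arrangement. The forecaster expected that endo would lie slightly below exo in each pair. It judged that regiochemistry would outweigh the endo-exo difference, with the exo meta path still below the endo para path.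

The level is ωB97M-V/def2-TZVP//B3LYP-D3(BJ)/def2-SVP in the gas phase, the energies are given in electronic energy and a barrier is counted from the separated molecules, unless something else is named. On the four barriers: the blind forecast that the barriers would rise in the order the endo meta path, the exo meta path, the endo para path and the exo para path holds as far as the calculation tells them apart: in rising order of the barrier in electronic energy above the separated molecules at ωB97M-V/def2-TZVP//B3LYP-D3(BJ)/def2-SVP in the gas phase: the endo meta path, 17.5 kcal/mol, and the exo meta path, 18.4 kcal/mol, about the same; the endo para path, 19.8 kcal/mol, and the exo para path, 20.1 kcal/mol, about the same.

Can the two meta paths be separated? The barrier in electronic energy above the separated molecules at ωB97M-V/def2-TZVP//B3LYP-D3(BJ)/def2-SVP in the gas phase of the exo meta path and that of the endo meta path lie 0.9 kcal/mol apart, which counts as about the same. The endo meta path and the exo meta path lie too close to name a winner.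

How wide is the gap between the two pairings? Among the endo paths, the barrier in electronic energy above the separated molecules at ωB97M-V/def2-TZVP//B3LYP-D3(BJ)/def2-SVP in the gas phase of the endo meta path lies 2.3 kcal/mol below that of the endo para path. Across all four paths the calculation finds a range of 2.6 kcal/mol between the lowest and the highest value of the barrier in electronic energy above the separated molecules at ωB97M-V/def2-TZVP//B3LYP-D3(BJ)/def2-SVP in the gas phase in the series.

And the products on the two sides of the fork? In rising order of the reaction energy in electronic energy between the separate, relaxed molecules of the two sides at ωB97M-V/def2-TZVP//B3LYP-D3(BJ)/def2-SVP in the gas phase: the endo meta path, -34.8 kcal/mol, and the exo meta path, -34.8 kcal/mol, and the endo para path, -34.4 kcal/mol, and the exo para path, -34.4 kcal/mol, about the same.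

What has to be known next is the state of the bonds at each saddle point. Charges are IAO charges and bond orders are Wiberg bond orders in the IAO basis, at B3LYP-D3(BJ)/def2-SVP. How far along are these saddle points? The transition state is early in all four paths. Start with the meta pair: the two forming bonds have made 38% of their change in bond order on average at the transition state of the endo meta path, and the two forming bonds have made 38% of their change in bond order on average at the transition state of the exo meta path. The para pair stands beside them: the two forming bonds have made 39% of their change in bond order on average at the transition state of the endo para path, and the two forming bonds have made 39% of their change in bond order on average at the transition state of the exo para path.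

An average can hide an uneven pair of bonds, so what of each bond on its own? At the transition state of the endo meta path, C7-C6 is further along than C5-O2, and at the transition state of the exo meta path, C5-O2 is less advanced than C7-C6. One number per path puts a measure on the evenness. The meta pair comes to a synchronicity of 0.76 at the transition state of the endo meta path and a synchronicity of 0.80 at the transition state of the exo meta path. The para pair comes to a synchronicity of 0.83 at the transition state of the endo para path and a synchronicity of 0.85 at the transition state of the exo para path.

Where does the charge sit? The diene end meeting C6 is C7 on the meta paths and C5 on the para paths. The endo pair shows -0.29 e on C7 at the transition state of the endo meta path and -0.28 e on C5 at the transition state of the endo para path. The exo pair shows -0.30 e on C7 at the transition state of the exo meta path and -0.29 e on C5 at the transition state of the exo para path. On the aldehyde, the endo pair has -0.45 e on O2 at the transition state of the endo meta path and -0.44 e on O2 at the transition state of the endo para path.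

One doubt remains: what do the four barriers come to at a second level? The calculation has a barrier of 11.2 kcal/mol in electronic energy above the separated molecules at B3LYP-D3(BJ)/def2-SVP in the gas phase on the endo meta path. Next comes a barrier of 11.7 kcal/mol in electronic energy above the separated molecules at B3LYP-D3(BJ)/def2-SVP in the gas phase on the exo meta path. Then comes a barrier of 13.1 kcal/mol in electronic energy above the separated molecules at B3LYP-D3(BJ)/def2-SVP in the gas phase on the endo para path. The fourth is a barrier of 12.5 kcal/mol in electronic energy above the separated molecules at B3LYP-D3(BJ)/def2-SVP in the gas phase on the exo para path.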